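On one side of this step stands `[CH2:4]=[CH2:2]`, a bare alkene whose carbons C2 and C4 carry only hydrogen. On the other stands `C[O:7][C:3](C(=O)O)=[CH2:8]`, in which C3 bears a methoxy group through O7 as well as a carboxylic acid group, and its doubly bonded neighbour C8 carries H8 and one further hydrogen. The reaction as drawn is `[CH2:4]=[CH2:2].C[O:7][C:3](C(=O)O)=[CH2:8]>>O=C(O)[C:3]#[CH:8].C[O:7][CH2:2][CH3:4]`. Two bonds form, C4-H8 and C2-O7, and two break, H8-C8 and O7-C3. C2-C4 drops to a single bond and C3-C8 rises to a triple bond. H8 thus passes from C8 to C4 and O7 passes from C3 to C2, and at the transition state the reacting atoms form a ring of six atoms.

The forecaster reasoned that the step would be costly because an alkyne would be built from an alkene and a strong carbon-oxygen bond to a vinylic carbon would have to break. It reasoned that the ether oxygen would be a poor nucleophile toward an unpolarised alkene. The forecaster expected the motion of H8 to lead, with H8-C8 changing before C2-O7, because the light hydrogen would travel a longer, softer path. The forecaster concluded that the transition state would be late because a step making an alkyne and a saturated ether from two alkenes should be endothermic. The forecaster expected a path through a single transition state in one continuous stage.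

The discussion now needs its conventions. What follows is electronic energy at B3LYP-D3(BJ)/def2-SVP in the gas phase wherever nothing else is named, with each barrier counted from the complex of the two partners. By bond order is meant the Wiberg bond order in the IAO basis.

Along the path, the atoms to watch are H8 and O7: at 4% of the stretch of the path in which the bonds change the electronic energy at B3LYP-D3(BJ)/def2-SVP in the gas phase is 35.5 kcal/mol above the complex of the two partners, with C4-H8 at 2.12 Å (bond order 0.02), C2-O7 at 2.02 Å (0.12), H8-C8 at 1.08 Å (0.92), O7-C3 at 1.39 Å (0.98).

Where does the transition state lie? The transition state lies at 36% of the stretch of the path in which the bonds change. The blind forecast that the transition state would be late does not hold: judged by how far the bond changes have come, the transition state is central.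

On the height of that saddle point, the calculation gives a barrier in electronic energy above the complex of the two partners at B3LYP-D3(BJ)/def2-SVP in the gas phase that comes to 84.5 kcal/mol. Beside it stands a barrier in electronic energy above the complex of the two partners at ωB97M-V/def2-TZVP//B3LYP-D3(BJ)/def2-SVP in the gas phase that comes to 86.9 kcal/mol. The blind forecast of 70.0 kcal/mol for the barrier in electronic energy above the complex of the two partners at B3LYP-D3(BJ)/def2-SVP in the gas phase came out 14.5 kcal/mol too low.

Do H8-C8 and C2-O7 change together or one after the other? The blind forecast that H8-C8 would change before C2-O7 along the path does not hold: along the path H8-C8 and C2-O7 change together. Along the path H8-C8 and C4-H8 change together, and along the path O7-C3 lags behind C2-O7. In figures, H8-C8 is half changed at 30% of the stretch of the path in which the bonds change, and O7-C3 is half changed at 63% of that stretch. At the transition state, H8-C8 is further along than O7-C3, and at the transition state, C2-O7 is further along than O7-C3. As for the form of the path, the blind forecast that the path would run in one stage holds: along the path the bonds change in one stage.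

Attention now moves to O7-C3 and C2-O7: at 74% of the stretch of the path in which the bonds change the electronic energy at B3LYP-D3(BJ)/def2-SVP in the gas phase is 69.3 kcal/mol above the complex of the two partners, with C4-H8 at 1.10 Å (bond order 0.90), C2-O7 at 1.47 Å (0.89), H8-C8 at 2.10 Å (0.04), O7-C3 at 1.78 Å (0.39).

At 74% of that stretch the path is not yet at its end: the energy there lies 51.9 kcal/mol above the minimum at the product end of the path. For the whole step the calculation reports a reaction energy in electronic energy between the minima at the two ends of the path at B3LYP-D3(BJ)/def2-SVP in the gas phase that comes to 17.4 kcal/mol.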